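`COC(=O)[N-:3]/[N+:8](C)=[N:7]/C.COC[C:9]#[CH:2]>>COC[C:9]1=[CH:2][N:3](C(=O)OC)[N:8](C)[N:7]1C`

`COC(=O)[N-:3]/[N+:8](C)=[N:7]/C.CC[C:9]#[CH:2]>>CC[C:9]1=[CH:2][N:3](C(=O)OC)[N:8](C)[N:7]1C`

The pair shown is made of two reactions of a single class: from left to right as drawn, a 1,3-dipolar cycloaddition of an azimine to an alkyne each time.

Both reactions have the same azimine on the left-hand side, a chain of three nitrogens, N3, N8 and N7. N3 carries the methoxycarbonyl group and a formal negative charge, N8 carries a methyl group and a formal positive charge, and N7 carries a methyl group. Beside it on each left-hand side stands a terminal alkyne, with hydrogen on C2 and the varied group on C9. In the methoxymethyl member that group is methoxymethyl; in the ethyl member it is ethyl. Each right-hand side is a single molecule, a ring of five atoms running C9, C2, N3, N8, N7 and back to C9. Two bonds form in both reactions: N7-C9 and N3-C2. Every pair of atoms bonded on the left is still bonded on the right. N7-N8, a double bond in the azimine, drops to a single bond. C9-C2, triple on the left, is a double bond on the right. The formal charges on N3 and N8 are gone. The changed group sits on C9 on each side, directly on an atom whose bonds change: on the left on the alkyne carbon, on the right on the ring carbon bonded to N7 and doubly bonded to C2.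

The reaction energies compared come from the single level B3LYP-D3(BJ)/def2-SVP, for the gas phase; the four numbers rest on the structures optimised at B3LYP-D3(BJ)/def2-SVP, on which the harmonic frequencies are computed at the same level; one definition serves both members: right-hand side less left-hand side, taken between the separate, relaxed molecules of the two sides; reaction energies are ranked with their signs, the more negative being the lower, and not ranked at 1.0 kcal/mol or less apart; in the free energies the temperature is 298.15 K and each molecule is an ideal gas at 1 atm; two molecules end as one in both reactions: translation and rotation are given up for vibration, a loss of entropy that the free energy counts and the electronic energy does not.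

For the reaction energy in electronic energy the calculation returns -67.0 kcal/mol for the methoxymethyl member and -64.7 kcal/mol for the ethyl member; the two differ by 2.3 kcal/mol, with the methoxymethyl member the lower.

The methoxymethyl member's reaction energy in free energy amounts to -49.2 kcal/mol, the ethyl member's to -47.2 kcal/mol; the two differ by 2.0 kcal/mol, with the methoxymethyl member the lower.

On paper, the ethyl member's reaction forwards and the methoxymethyl member's backwards add up to an exchange, whose energy is the ethyl member's reaction energy less the methoxymethyl member's.

As the kind of energy changes, the methoxymethyl member's reaction energy shifts by +17.8 kcal/mol, the ethyl member's by +17.5 kcal/mol; with its sign, the difference is +2.3 kcal/mol before and +2.0 kcal/mol after the change, 0.3 kcal/mol apart.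

For this class the count runs over 570 pairs, which draw on 377 reactions: a pair's difference changes by a median of 0.7 kcal/mol, against 17.1 kcal/mol for a reaction energy alone, both as sizes; in eight pairs out of ten the change is 1.3 kcal/mol or less; for the 447 pairs that can be ranked in electronic energy, the ranking in free energy is the same in 418, reversed in 1 and too close to call in 28; this pair is part of that count.

Given a further pair from this class, take the difference in free energy to be its value in electronic energy: within 1.3 kcal/mol of that value eight times out of ten; the lower member stays the lower in 418 of 447 pairs that can be ranked; for a single reaction energy the median shift is 17.1 kcal/mol, two times the difference's 0.7 kcal/mol or more; whether the harmonic treatment is right in itself, these counts do not say.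

The rule, applied to this pair, misses by 0.3 kcal/mol, within the 1.3 kcal/mol allowed; and the methoxymethyl member keeps the lower reaction energy from electronic energy to free energy.

How often such an estimate holds was counted on some computed cases of the class; for further cases it may hold less often.

On the same geometries the more reliable ωB97M-V/def2-TZVP gives electronic reaction energies of -64.3 kcal/mol for the methoxymethyl member and -63.1 kcal/mol for the ethyl member. In free energy, by the same corrections as above, they become -46.5 kcal/mol for the methoxymethyl member and -45.6 kcal/mol for the ethyl member, so there the two reaction energies are too close to rank.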